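`COC(=O)[C@@:5]12C[C@@H](CC#N)[C@@H:9]([CH:7]=[CH:1]1)[O:3][C:4]2=O`

C5 in the reactant is a quaternary carbon that carries a methyl ester, and C9 carries one hydrogen and stands next to the ring carbon that bears a cyanomethyl group: `COC(=O)[C@@:5]12C[C@@H](CC#N)[C@@H:9]([CH:7]=[CH:1]1)[O:3][C:4]2=O>>COC(=O)[C:5]1=[CH:1][CH:7]=[CH:9][C@H](CC#N)C1.O=[C:4]=[O:3]`. The step drawn here, read from left to right, is a retro-Diels-Alder loss of carbon dioxide from the bicyclic adduct of a 2-pyrone and an alkene. The reactant `COC(=O)[C@@:5]12[CH:1]=[CH:7][C@@H:9]([O:3][C:4]1=O)[C@H](CC#N)C2` is bicyclic, with C5 and C9 as its two bridgeheads and three bridges of two atoms each running between them. One bridge is the alkene, with C1 bonded to C5, C7 bonded to C9, and a double bond between C1 and C7. The second is the lactone unit, with C4 bonded to C5, O3 bonded to C9, and a carbonyl oxygen on C4. The third is saturated: a methylene on C5, joined to the carbon with the cyanomethyl group, which is joined to C9. The two bonds that break are C5-C4 and C9-O3. The unit holding C4 and O3 leaves as carbon dioxide, `O=[C:4]=[O:3]`, in which O3-C4 rises to a double bond. In the six-membered carbon ring of the product `COC(=O)[C:5]1=[CH:1][CH:7]=[CH:9][C@H](CC#N)C1`, C5-C1 rises to a double bond, C7-C9 rises to a double bond and C1-C7 drops to a single bond. C5 now bears the methyl ester on one end of the new diene, and C9, at the other end, bears its one hydrogen. On geometries from B3LYP-D3(BJ)/def2-SVP throughout: electronic energies in the gas phase, with barriers from the reactant at its lowest located minimum. The barrier of this step: 29.6 kcal/mol at B3LYP-D3(BJ)/def2-SVP; 27.6 kcal/mol at B3LYP-D3(BJ)/def2-TZVP; the move, -2.0 kcal/mol. Its class, 244 steps computed alike, has a median of -2.4 kcal/mol for that change, with eight of ten from -3.0 kcal/mol to -1.9 kcal/mol: this step lies inside that span. Take the barrier at B3LYP-D3(BJ)/def2-SVP of a next step computed alike and add the median of its class; the barrier at B3LYP-D3(BJ)/def2-TZVP should lie within 0.6 kcal/mol of that: of the steps counted, eight of ten or more bear that out. 2.0 kcal/mol is this step's miss with nothing added, 0.4 kcal/mol its miss with the median added (29.6 kcal/mol gives 27.2 kcal/mol, against 27.6 kcal/mol at B3LYP-D3(BJ)/def2-TZVP); the second is within the allowance. This step is one of the 244 steps counted. This step's barrier is better taken from ωB97M-V/def2-TZVP, which on the same geometries gives 36.7 kcal/mol.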